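The forecaster could see the two structures, the bonds that change, the level and the medium. It could see no number of the calculation. I sit down in the same seat and start from the drawing alone: `C[N:2]([C:5](CC#N)=[O:6])[SiH:7](C)C>>C/[N:2]=[C:5](\CC#N)[O:6][SiH:7](C)C`.

What can I read off it? On the left, N2 carries a methyl group, the silyl silicon Si7 and the carbon C5. C5 holds O6 as a carbonyl oxygen and also holds a cyanomethyl group. Si7 holds one hydrogen and two methyl groups. On the right, Si7 sits on O6, and N2 is doubly bound to C5. I fix the bookkeeping now and move on. Si7-O6 forms. Si7-N2 breaks. N2-C5 rises to a double bond. C5-O6 drops to a single bond. The cyano group and the methyl group on N2 stay as drawn.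

The step drawn here, read from left to right, is a 1,3-shift of a silyl group from nitrogen to oxygen.

What did the forecaster make of this? The forecaster pictured a cyclic arrangement with Si7 bound to both N2 and O6. The forecaster reasoned that silicon would tolerate a five-coordinate geometry of this kind. The hydrogen on Si7 should lower the barrier slightly. The forecaster reasoned that the cyanomethyl group on C5 would nudge the barrier up a little. It judged that this effect would be small. The forecaster inferred one figure for the barrier from these weights. The forecaster reasoned that silicon binds oxygen more strongly than nitrogen, so the saddle point should not be strongly late. It argued that the small ring and the stretching of Si7-N2 would keep the transition state central. It expected Si7-N2 to be clearly stretched at the transition state and Si7-O6 to be slightly shorter than that.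

Now I put the forecast down and take up the calculation. One question at a time. How long are the two bonds on silicon? I begin with Si7-N2. The optimised reactant has Si7-N2 at 1.82 Å at the reactant end of the path. The saddle point is a true one, with a single imaginary frequency of 206i cm-1. There the calculation has Si7-N2 at 2.04 Å at the transition state. The forecast of 2.02 Å for Si7-N2 was 0.02 Å too short, which counts as a hit.

Now the oxygen side. The same saddle point has Si7-O6 at 2.00 Å. For this bond, the forecast of 1.95 Å for Si7-O6 was 0.05 Å too short, which counts as a hit. Next comes Si7-O6 at 1.73 Å at the product end of the path.

How is the motion shared out in the imaginary mode? Si7-O6 makes up 61% of the stretching of the two forming and breaking bonds in the imaginary mode, and Si7-N2 makes up 39% of the stretching of the two forming and breaking bonds in the imaginary mode.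

Energies are next, and I fix the convention for them: energies are given in enthalpy at ωB97M-V/def2-TZVP//B3LYP-D3(BJ)/def2-SVP in the gas phase, unless something else is named, and a barrier is counted from the minimum at the reactant end of the path. I ask how the two ends of the path compare. The calculation gives a reaction energy in enthalpy between the minima at the two ends of the path at ωB97M-V/def2-TZVP//B3LYP-D3(BJ)/def2-SVP in the gas phase that comes to 2.5 kcal/mol.

Does the medium matter for the climb? I test that next, one continuum at a time. Going from the gas phase to a conductor-like polarizable continuum model of toluene at B3LYP-D3(BJ)/def2-SVP, in electronic energy, moves the barrier, counted from the reactant at its lowest located minimum, by 0.2 kcal/mol, which counts as about the same. Going from the gas phase to the SMD (solvation model based on density) continuum model of toluene at B3LYP-D3(BJ)/def2-SVP, in electronic energy, moves the barrier, counted from the reactant at its lowest located minimum, by 0.4 kcal/mol, which counts as about the same. Going from the gas phase to a conductor-like polarizable continuum model of acetonitrile at B3LYP-D3(BJ)/def2-SVP, in electronic energy, moves the barrier, counted from the reactant at its lowest located minimum, by 0.4 kcal/mol, which counts as about the same.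

Then the height itself, across the methods. On the geometries optimised at B3LYP-D3(BJ)/def2-SVP, the saddle point's and those of the minima on both sides, the barrier in enthalpy above the minimum at the reactant end of the path in the gas phase comes to 16.8 kcal/mol at B3LYP-D3(BJ)/def2-SVP, 16.0 kcal/mol at B3LYP-D3(BJ)/6-31G(d), 16.7 kcal/mol at B3LYP-D3(BJ)/def2-TZVP, 18.6 kcal/mol at M06-2X/6-311+G(d,p) and 15.0 kcal/mol at ωB97M-V/def2-TZVP. The blind forecast of 22.0 kcal/mol for the barrier in enthalpy above the minimum at the reactant end of the path at ωB97M-V/def2-TZVP//B3LYP-D3(BJ)/def2-SVP in the gas phase was 7.0 kcal/mol too high.

One question remains: what does the saddle point look like? I need the terms for that. Bond orders are Wiberg bond orders in the IAO basis and charges are IAO charges, at B3LYP-D3(BJ)/def2-SVP.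

I take the atoms one by one and set each beside its own reactant value. On the nitrogen I find a charge of -0.42 e on N2 at the reactant end of the path, then a charge of -0.35 e on N2 at the transition state. On the oxygen I find a charge of -0.48 e on O6 at the reactant end of the path, then a charge of -0.52 e on O6 at the transition state. On the silicon I find a charge of 1.05 e on Si7 at the reactant end of the path, then a charge of 1.08 e on Si7 at the transition state.

Now the bonds themselves. The two links to silicon show an Si7-O6 bond order of 0.40 and an Si7-N2 bond order of 0.44. The backbone of the amide shows an N2-C5 bond order of 1.54 and a C5-O6 bond order of 1.34.

How far has each bond come? Si7-O6 stands at 55% of its change in bond order, and Si7-N2 stands at 43% of its change in bond order. On average the two forming and breaking bonds stand at 49% of their change in bond order. The calculation also yields a synchronicity of 0.88 at the transition state.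

As for the position of the saddle point, the blind forecast that the transition state would be central holds: the saddle point is central.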